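Start with the groups on the reacting atoms in this step, `COC[C:1](=[CH2:9])[CH2:5][O:3][C:7](OC)=[S:4]>>COC[C:1]([CH2:9][S:4][C:7](OC)=[O:3])=[CH2:5]`: C1 bears a methoxymethyl group, and C7 bears a methoxy group. The step drawn here, read from left to right, is a concerted [3,3] rearrangement of an O-allylic thiono compound to the S-allylic thiolo compound.

What is the reactant, then? You have an allylic unit: C9 is a methylene end, double-bonded to C1, and C1 is joined by a single bond to the methylene carbon C5. C5 carries O3, and O3 links that unit to C7, the carbon of the thiocarbonyl group, where S4 is double-bonded. C7 has three neighbours: O3, S4 and the oxygen of the methoxy group.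

Which bonds must change? O3-C5 breaks and S4-C9 forms. Along the allylic unit, C1-C9 drops to a single bond and C5-C1 rises to a double bond. At C7, S4-C7 drops to a single bond and C7-O3 rises to a double bond.

And the product? Its new carbon-sulfur link puts S4 on C9, C5 is now the methylene end on C1, and C7 bears a carbonyl oxygen, O3. Where do the reacting atoms stand at the saddle point? They form a ring of six atoms, in the chair shape.

B3LYP-D3(BJ)/def2-SVP for energies, geometries and harmonic frequencies alike, an ideal gas at 298.15 K and 1 atm; in this class one molecule passes through the saddle point, and barriers count from the reactant at its lowest located minimum. The Gibbs free energy of activation is the electronic barrier plus the changes in zero-point energy and thermal enthalpy, plus the entropy term, which is minus the temperature times the change in entropy. A correction of -0.7 kcal/mol leads from this step's barrier of 25.3 kcal/mol in electronic energy to 24.6 kcal/mol in free energy. Counted over 236 of the class's steps, the correction has a median of -0.9 kcal/mol; the middle four fifths reach from -1.6 kcal/mol to -0.1 kcal/mol; the step told here lies inside that range. For a further step of the class: its electronic barrier less 0.9 kcal/mol, margin 0.8 kcal/mol: enough in at least four of five counted steps. 25.3 kcal/mol less 0.9 kcal/mol leaves 24.4 kcal/mol; computed: 24.6 kcal/mol; the gap, 0.2 kcal/mol, lies inside the margin.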